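The bonds to be made and broken are read from the reaction `Fc1cc(F)cc([C:1]2=[C:3](C(F)(F)F)[CH2:5][N:7]=[N:9][CH2:8]2)c1>>Fc1cc(F)cc([C:1]([C:3](C(F)(F)F)=[CH2:5])=[CH2:8])c1.[N:7]#[N:9]`: C5-N7 breaks and C8-N9 breaks.

The step drawn here, read from left to right, is a retro-Diels-Alder loss of dinitrogen from a 3,6-dihydropyridazine to a diene.

The reactant is a single six-membered ring of four carbon atoms and two adjacent nitrogen atoms, and the ring holds two double bonds, one between two carbons and one between the two nitrogens. Going round it, C1 is doubly bonded to C3, C3 is singly bonded to C5, C5 to N7, N7 is doubly bonded to N9, N9 is singly bonded to C8, and C8 closes the ring at C1. C1 carries a phenyl ring with two fluorine atoms, both meta to the ring carbon attached to C1. C3 carries a trifluoromethyl group. Neither C1 nor C3 bears a hydrogen atom, whereas C5 and C8 are methylene carbons with two hydrogens each.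

Two molecules stand on the product side. One is dinitrogen, built from N7 and N9, and in it N7-N9 rises to a triple bond. The other is an open-chain diene with the carbon sequence C8, C1, C3, C5. In this diene C1-C8 rises to a double bond, C3-C5 rises to a double bond, and C1-C3 drops to a single bond. C5 and C8 are its two methylene ends, and C1 and C3 are its two inner carbons, with the difluorophenyl ring on C1 and the trifluoromethyl group on C3. Every bond that changes its drawn order joins atoms already bonded in the reactant.

One set of geometries, optimised at B3LYP-D3(BJ)/def2-SVP, serves both levels; reaction energies are differences between the separate, relaxed molecules of the two sides; the comparison is of electronic energies in the gas phase.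

From B3LYP/def2-SVP to B3LYP-D3(BJ)/def2-SVP this step's reaction energy goes from -33.6 kcal/mol to -29.7 kcal/mol; that is a shift of +3.9 kcal/mol.

Within the class, over 345 counted steps, shifts run from +3.3 kcal/mol to +5.6 kcal/mol in eight cases of ten, with a median of +3.9 kcal/mol; this step, one of those counted, lies inside that span.

As to a further step of the class, the reaction energy at B3LYP-D3(BJ)/def2-SVP is estimated as the one at B3LYP/def2-SVP plus 3.9 kcal/mol; the margin is 1.7 kcal/mol, as far as that span reaches from the median; such a margin covers the move from one level to the other and says nothing of the error left at the second.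

Worked on this step, -33.6 kcal/mol plus 3.9 kcal/mol makes -29.7 kcal/mol: the value at B3LYP-D3(BJ)/def2-SVP, to the tenth. With the geometries unchanged, a better level, ωB97M-V/def2-TZVP, gives this step a reaction energy of -36.3 kcal/mol.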